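The reactant is an open chain in which an acetamidine carbon, bearing a methyl group and an imine nitrogen, is joined through a secondary amine nitrogen to a hydroxy-substituted vinyl group.

`[H]/N=[C:4](\C)[NH:8]/[CH:6]=[CH:9]\O>>[H]/N=[C:4](\C)[CH:9](O)/[CH:6]=[N:8]/[H]`

As drawn, C4-C9 forms and N8-C4 breaks, and the reacting atoms make up a ring of four atoms at the transition state.

Bond by bond, the Wiberg order (IAO basis, at B3LYP-D3(BJ)/def2-SVP) at the reactant end of the path, then at the transition state, then at the product end: C4-C9 0.02, 0.54, 0.95; N8-C4 1.11, 0.85, 0.02; N8-C6 1.02, 1.63, 1.99; C9-C6 1.79, 1.12, 0.96.

The new carbon-carbon bond joins the amidine carbon to the hydroxyl-bearing vinyl carbon, while the bond that is given up is the one between the amidine carbon and the amine nitrogen; in the calculation, of the bonds that form or break, C4-C9, which forms, has come furthest at the transition state, 56% of its change in bond order, and N8-C4, which breaks, least, 24%.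

In e, and once more in the order reactant end of the path, transition state, product end, the labelled atoms bear these IAO charges, at B3LYP-D3(BJ)/def2-SVP: C4 0.27, 0.22, 0.19; N8 -0.35, -0.18, -0.43; C6 -0.17, 0.07, 0.05; C9 0.08, -0.02, 0.07.

N8 is the bridging nitrogen, an amine in the reactant and the imine nitrogen of the product, and at the transition state N8 is more positive than at the reactant end of the path, by 0.17 e, and than at the product end, by 0.25 e.

C9 is the vinyl carbon that carries the hydroxyl group and receives the amidine carbon; the largest shift toward negative charge among the labelled atoms on the way to the transition state is C9's: 0.10 e.

C6 is the vinyl carbon next to the amine nitrogen, the one that appears in the product as the imine carbon, and on the way to the transition state C6 has become more positive by 0.24 e: the largest such shift among the labelled atoms.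

Added up over the changing bonds that end at one atom, the Wiberg orders at the reactant end of the path, at the transition state and at the product end come to: N8 (N8-C4 and N8-C6): 2.13, 2.48, 2.01, highest at the transition state; C9 (C4-C9 and C9-C6): 1.81, 1.66, 1.91, lowest at the transition state; C6 (N8-C6 and C9-C6): 2.81, 2.75, 2.95, at the transition state neither lowest nor highest by as much as 0.10.

Where a labelled nitrogen or oxygen atom with two or more changing bonds is more positive at the transition state than at either end of the path, the sum of these bonds' orders is highest at the transition state, by 0.10 or more against both ends, in 97 of every 100 such atoms in the steps computed for this set as this one was, neither highest nor lowest by that much in 2, and lowest in 1; N8 belongs to the 97 with the highest sum at the transition state.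

For the passage of the amidine carbon from nitrogen to carbon across the four-membered ring, the computed path has a barrier of 64.5 kcal/mol in electronic energy above the minimum at the reactant end of the path at ωB97M-V/def2-TZVP//B3LYP-D3(BJ)/def2-SVP in the gas phase.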